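`[CH2:8]=[CH2:1].CN[C:6](=O)[CH2:5]C`

C6 is the carbonyl carbon of an amide: it carries the oxygen and the nitrogen of the methylamino group. C5 stands next to C6 and is a methylene carbon with a methyl group on it. C1 and C8 are the two methylene ends of ethylene, linked by a double bond and carrying no other group. The reaction as drawn is `[CH2:8]=[CH2:1].CN[C:6](=O)[CH2:5]C>>CN[C:6](=O)[CH2:1][CH2:8][CH2:5]C`.

Reading the two sides against each other, C1-C6 and C8-C5 are new bonds, C5-C6 breaks, and C1-C8 drops to a single bond. The two ethylene carbons thus end up between the old neighbours C5 and C6, and the chain grows by two carbons. At the transition state the reacting atoms form a ring of four atoms.

The forecaster reasoned that a four-center exchange of one sigma bond and one pi bond for two sigma bonds would be orbitally unfavorable. It expected the full cost of breaking the sigma bond C5-C6 to come on top of that. The forecaster thought that C6 should be the electrophilic site. It expected C1 to start bonding to C6 first. C5-C6 should lengthen only once C1-C6 had substantially formed. The forecaster concluded that these two events would lie apart enough to give a path in two stages. The forecaster judged that the transition state would be late. Breaking C5-C6 would demand large distortion before any bonding to C8 appeared.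

Two conventions go with all the numbers from here on. Barriers are counted from the complex of the two partners; unless something else is named they are given in electronic energy, in the gas phase, at B3LYP-D3(BJ)/def2-SVP. Bond orders are Wiberg bond orders in the IAO basis.

Where do the atoms C1, C6, C8 and C5 stand on the climb? 25% into the stretch of the path in which the bonds change, the electronic energy at B3LYP-D3(BJ)/def2-SVP in the gas phase stands at 73.2 kcal/mol above the complex of the two partners; C1-C6 is 1.92 Å long (bond order 0.32), C8-C5 is 2.36 Å long (0.04), C5-C6 is 1.69 Å long (0.86).

Where does the transition state lie? The transition state lies at 48% of the stretch of the path in which the bonds change. The blind forecast that the transition state would be late does not hold: judged by how far the bond changes have come at the transition state, 45% on average (under 40% early, over 60% late), the transition state is central; the per cent of the stretch says where it lies on the way, which is another measure.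

How high does the saddle point stand? The calculation gives a 93.4 kcal/mol barrier in electronic energy above the complex of the two partners at ωB97M-V/def2-TZVP//B3LYP-D3(BJ)/def2-SVP in the gas phase. The path's own figure is a 93.6 kcal/mol barrier in electronic energy above the complex of the two partners at B3LYP-D3(BJ)/def2-SVP in the gas phase. The blind forecast of 80.0 kcal/mol for the barrier in electronic energy above the complex of the two partners at B3LYP-D3(BJ)/def2-SVP in the gas phase was 13.6 kcal/mol too low.

What do C1-C6, C8-C5 and C5-C6 look like at the next point on the way? 49% into the stretch of the path in which the bonds change, the electronic energy at B3LYP-D3(BJ)/def2-SVP in the gas phase stands at 93.5 kcal/mol above the complex of the two partners; C1-C6 is 1.70 Å long (bond order 0.67), C8-C5 is 2.24 Å long (0.30), C5-C6 is 1.90 Å long (0.53). The point at 49% of that stretch is not the path's end: its energy stands 115.0 kcal/mol above the minimum at the product end of the path. The step has a reaction energy of -21.5 kcal/mol in electronic energy between the minima at the two ends of the path at B3LYP-D3(BJ)/def2-SVP in the gas phase.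

Do the bonds change together or one after the other? Along the path C8-C5 lags behind C1-C6. Bond by bond, C1-C6 is half changed at 38% of the stretch of the path in which the bonds change, C5-C6 is half changed at 52% of that stretch, and C8-C5 is half changed at 59% of that stretch. On the sequence, the blind forecast that C1-C6 would change before C5-C6 along the path has the numbers leaning in its favor: they put C1-C6 ahead, though not by enough on every measure for a firm call. The forecast that the path would run in two stages does not hold: the path has a single stage.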